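Look at the reacting atoms in `C=[C:7]1[O:5][C:6](=O)[C@@:4]1(C)C(OC)OC>>C=[C:7]=[O:5].COC(OC)[C:4](C)=[C:6]=O`: C4 bears a methyl group and a carbon with two methoxy groups, C7 bears an exocyclic methylene group, and C6 bears a carbonyl oxygen. As drawn, from left to right, this step is a [2+2] cycloreversion of a 4-alkylidene beta-lactone to two ketenes. What is the molecule on the left, then? You have a four-membered ring of C4, C6, O5 and C7, in which the ring oxygen O5 links the carbonyl carbon C6 to the alkene carbon C7. And on the right? You find two separate molecules. One is the ketene `C=[C:7]=[O:5]`, with the methylene group on C7 and with O5 as its oxygen. The other is the ketene `COC(OC)[C:4](C)=[C:6]=O`, with C6 as its central carbon and with the methyl group and the dimethoxymethyl group on C4. C4 is drawn as a stereocentre on the left and has three neighbours on the right. Which bonds are gone? C4-C7 breaks and C6-O5 breaks, and the ring opens. Which bonds are new? You will find no newly joined pair of atoms on the right. C4-C6 rises to a double bond, and O5-C7 rises to a double bond. The comparison is of electronic energies in the gas phase; the geometries come from B3LYP-D3(BJ)/def2-SVP and stay the same at both levels; each reaction energy is taken between the separate, relaxed molecules of the two sides. The reaction energy of this step is 31.1 kcal/mol at B3LYP-D3(BJ)/def2-SVP, 23.1 kcal/mol at B3LYP-D3(BJ)/def2-TZVP; the shift is -8.0 kcal/mol. In this class, with 54 steps counted, the same change of level shifts the reaction energy by -6.3 kcal/mol in the median, by -7.4 kcal/mol to -6.0 kcal/mol in eight of ten; this step is among those counted and lies under that span. For a further step of this class, take 6.3 kcal/mol off its reaction energy at B3LYP-D3(BJ)/def2-SVP to estimate the one at B3LYP-D3(BJ)/def2-TZVP, usually to within 1.1 kcal/mol, as far as that span reaches from the median; the margin tells how well the one level can stand in for the other in this class, not how accurate either is. For this step the rule yields 31.1 kcal/mol less 6.3 kcal/mol, that is 24.8 kcal/mol, against 23.1 kcal/mol at B3LYP-D3(BJ)/def2-TZVP, a gap of 1.7 kcal/mol, outside the margin.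

How often such an estimate holds was counted on some computed cases of the class; for further cases it may hold less often.

This step's reaction energy is better taken from ωB97M-V/def2-TZVP, which on the same geometries gives +30.4 kcal/mol.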